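I start with what is drawn. The diene is `FC(F)(F)/[CH:5]=[CH:7]/[CH:9]=[CH2:1]`. C5 carries the trifluoromethyl group. C1 is a plain methylene end. C7 and C9 sit between them, each with one hydrogen. The other molecule is `N#C/[CH:8]=[CH:3]/Cl`. C8 carries the cyano group. C3 carries the chlorine. The two groups stand on opposite sides of that double bond.

Now the product, `N#C[C@H:8]1[C@@H:5](C(F)(F)F)[CH:7]=[CH:9][CH2:1][C@@H:3]1Cl`. I see a six-membered carbon ring with one double bond left in it. I go round it atom by atom. C1 is now joined to C3, so C1-C3 forms. C5 is now joined to C8, so C5-C8 forms. That puts the carbon with the trifluoromethyl group next to the carbon with the cyano group. The chlorine-bearing carbon ends up next to the former methylene end.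

The remaining bonds I check one at a time. C1-C9 drops to a single bond. C7-C5 drops to a single bond. C3-C8 drops to a single bond. C9-C7 rises to a double bond. Two bonds form and none breaks.

At the saddle point the reacting atoms form a ring of six atoms, and its shape is endo.

How high is the barrier? And what does that number become when these same optimised structures are handed to other levels? I need a convention before any energy: the level is B3LYP-D3(BJ)/def2-SVP in the gas phase and the energies are given in electronic energy, unless something else is named; a barrier is counted from the separated molecules.

For the geometry's own level, the calculation finds a barrier of 14.3 kcal/mol in electronic energy above the separated molecules at B3LYP-D3(BJ)/def2-SVP in the gas phase. The product side is next, with a reaction energy in electronic energy between the separate, relaxed molecules of the two sides at B3LYP-D3(BJ)/def2-SVP in the gas phase that comes to -46.2 kcal/mol.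

Now the single points, one basis set after the other. I take the Pople-type basis set as my starting case, and there going from B3LYP-D3(BJ)/def2-SVP to ωB97X-D/6-311+G(d,p)//B3LYP-D3(BJ)/def2-SVP, in electronic energy in the gas phase, raises the barrier, counted from the separated molecules, by 6.9 kcal/mol. The result is a barrier of 21.2 kcal/mol in electronic energy above the separated molecules at ωB97X-D/6-311+G(d,p)//B3LYP-D3(BJ)/def2-SVP in the gas phase. Beside it stands a reaction energy in electronic energy between the separate, relaxed molecules of the two sides at ωB97X-D/6-311+G(d,p)//B3LYP-D3(BJ)/def2-SVP in the gas phase that comes to -47.5 kcal/mol.

Then the remaining level. Its climb comes out as a barrier of 23.4 kcal/mol in electronic energy above the separated molecules at ωB97X-D/def2-TZVP//B3LYP-D3(BJ)/def2-SVP in the gas phase. For the product side I have a reaction energy in electronic energy between the separate, relaxed molecules of the two sides at ωB97X-D/def2-TZVP//B3LYP-D3(BJ)/def2-SVP in the gas phase that comes to -44.5 kcal/mol. Against the geometry's own level, going from B3LYP-D3(BJ)/def2-SVP to ωB97X-D/def2-TZVP//B3LYP-D3(BJ)/def2-SVP, in electronic energy in the gas phase, raises the barrier, counted from the separated molecules, by 9.2 kcal/mol.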